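One bond has to be made and one broken in `C[C:5](=O)[N:7](C)/[C:9](C)=[N:4]/c1ccco1>>C[C:5](=O)[N:4](c1ccco1)/[C:9](C)=[N:7]/C`. C5-N4 forms. C5-N7 breaks. As drawn, from left to right, this step is a 1,3-shift of an acyl group between the two nitrogens of an amidine. The core of the reactant is the chain of N7, C9 and N4, with C9 in the middle. C9 carries a methyl group, a single bond to N7 and a double bond to N4. N7 has three bonds to carbon and no hydrogen: one to C9, one to a methyl group and one to C5. C5 is the carbonyl carbon of an acetyl group and bears a methyl group and a doubly bonded oxygen. This oxygen stands on none of the bonds that change. N4 has two neighbours, C9 and a carbon of a furan ring. That ring carbon stands next to the ring oxygen. The furan is a five-membered ring of four carbons and one oxygen, and its bonds all stay in place. As drawn, N7 and the furan ring stand on opposite sides of the double bond between C9 and N4. The way from C5 to N4 in the reactant runs over three bonds, through N7 and C9. No hydrogen changes its place. In the product, C5-N4 is the new bond, N7-C9 rises to a double bond and C9-N4 drops to a single bond. N4 now bears the acetyl group, the furan ring and C9, and N7 bears its methyl group and C9. As drawn, N4 and the methyl group on N7 stand on opposite sides of the new double bond. Both barriers are electronic energies in the gas phase, counted from the reactant at its lowest located minimum, on geometries from B3LYP-D3(BJ)/def2-SVP. This step's barrier is 31.9 kcal/mol at B3LYP/def2-SVP and 31.9 kcal/mol at B3LYP-D3(BJ)/def2-SVP: it moves by 0.0 kcal/mol. Of its class 68 steps are computed alike: for them that move has a median of -0.2 kcal/mol, and eight of ten lie between -1.0 kcal/mol and +0.8 kcal/mol: this step lies inside that span. The class's median move, -0.2 kcal/mol, is small: what counts on a next step of this class computed alike is the allowance: the barrier at B3LYP/def2-SVP with the median added came within 1.0 kcal/mol of the barrier at B3LYP-D3(BJ)/def2-SVP in eight of ten or more of these steps. On this step itself 31.9 kcal/mol with the median added gives 31.7 kcal/mol, 0.2 kcal/mol from the 31.9 kcal/mol at B3LYP-D3(BJ)/def2-SVP: within that allowance; with nothing added the two barriers lie 0.0 kcal/mol apart; this step is one of the 68 steps counted.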